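`CC(=O)[C@H:3](C)[CH2:6][O:1][CH:7]=[O:5]>>CC(=O)[C:3](C)=[CH2:6].[O:1]=[CH:7][OH:5]`

`COC[C@@H:3](C)[CH2:6][O:1][CH:7]=[O:5]>>COC[C:3](C)=[CH2:6].[O:1]=[CH:7][OH:5]`

Read from left to right, both reactions drawn here are of one class: each is an ester pyrolysis (syn elimination of an acid from a carboxylic or carbonic ester).

The acetyl member and the methoxymethyl member share one reacting framework: a formate ester whose O1 is bonded to the methylene carbon C6 and to the formyl carbon C7, with C7 doubly bonded to O5, and whose C6 is joined to C3, a carbon that carries H3 and a methyl group. In each reaction the H3-O5 bond forms, while H3-C3 and C6-O1 break. In the same step C3-C6 rises to a double bond, O1-C7 rises to a double bond and C7-O5 drops to a single bond. The one group that differs stands directly on C3, the atom whose bond to H3 breaks: the acetyl member has an acetyl group there, bonded through its carbonyl carbon, and the methoxymethyl member has a methoxymethyl group, bonded through its methylene carbon. Each reaction gives formic acid and an alkene with C6 as its terminal methylene carbon; C3 of that alkene carries the methyl group and the group that differs.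

The numbers compared are electronic energies in the gas phase; for either member a barrier is the height above the reactant at its lowest located minimum; which barrier is the lower is said only for gaps over 1.0 kcal/mol; no structure is optimised anew for either level: the geometries are those of B3LYP-D3(BJ)/def2-SVP.

The barriers at B3LYP-D3(BJ)/def2-SVP are 41.7 kcal/mol for the acetyl member and 50.4 kcal/mol for the methoxymethyl member; between the two lies a gap of 8.7 kcal/mol, the acetyl member being the lower.

At B3LYP-D3(BJ)/def2-TZVP the calculation gives 42.2 kcal/mol for the acetyl member and 47.9 kcal/mol for the methoxymethyl member; the acetyl member's is the lower by 5.7 kcal/mol.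

Between B3LYP-D3(BJ)/def2-SVP and B3LYP-D3(BJ)/def2-TZVP the two barriers move by +0.5 kcal/mol (the acetyl member) and -2.5 kcal/mol (the methoxymethyl member); taken as the methoxymethyl member's barrier less the acetyl member's, the gap is +8.7 kcal/mol at B3LYP-D3(BJ)/def2-SVP and +5.7 kcal/mol at B3LYP-D3(BJ)/def2-TZVP, a move of 3.0 kcal/mol.

Among 157 counted pairs that 169 reactions of the class form, the sizes of the moves have these medians: 1.2 kcal/mol for a barrier, 0.5 kcal/mol for a gap; for eight of ten gaps the move is 1.2 kcal/mol or less; of the 105 pairs whose gap is called at B3LYP-D3(BJ)/def2-SVP, the order at B3LYP-D3(BJ)/def2-TZVP is the same in 94, the reverse in none and too close to call in 11; the count takes in this pair too.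

If a further pair of this class is in question, what the gap is at B3LYP-D3(BJ)/def2-SVP serves as the estimate at B3LYP-D3(BJ)/def2-TZVP, and eight of ten stay within 1.2 kcal/mol of that; against a gap's 0.5 kcal/mol, a barrier's own median move is 1.2 kcal/mol: twice as much or more; how true either level is lies outside these numbers.

This pair's own move of the gap, 3.0 kcal/mol, lies beyond the 1.2 kcal/mol that covers eight cases of ten; the pair's order holds: the acetyl member has the lower barrier at B3LYP-D3(BJ)/def2-SVP and at B3LYP-D3(BJ)/def2-TZVP.

How often such an estimate holds was counted on some computed cases of the class; for further cases it may hold less often.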